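Notes to self, starting from the drawing: `C[N-:3][N+:9]#[C:6]C(F)(F)F.CCC/[CH:4]=[CH:2]\C>>CCC[C@@H:4]1[N:3](C)[N:9]=[C:6](C(F)(F)F)[C@@H:2]1C`. On the left partner, N3 carries a methyl group and the formal negative charge, N9 in the middle carries the formal positive charge, and C6 carries the trifluoromethyl group. On the alkene, C2 bears a methyl group and C4 bears a propyl group, and these two groups stand cis across the double bond. Each alkene carbon also keeps one hydrogen.

Two bonds form, C6-C2 and N3-C4. C2-C4 drops to a single bond. C6-N9 is drawn triple on the left and double on the right. The product is a five-membered ring.

As drawn, from left to right, this step is a 1,3-dipolar cycloaddition of a nitrile imine to an alkene.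

Starting with the climb, the forecaster reasoned that the trifluoromethyl group would lower the vacant orbital of the dipole and would speed the reaction with an electron-rich alkene. The forecaster expected a cost from the cis-disubstituted alkene. For the overall energy, the forecaster reasoned that two pi bonds would be traded for two sigma bonds. It reasoned that a high-energy dipole would be consumed. The forecaster expected the step to release energy.

So how high is the climb? The setting, unless another is named: electronic energy, ωB97M-V/def2-TZVP//B3LYP-D3(BJ)/def2-SVP, the gas phase, with a barrier measured from the separated molecules. The calculation finds a barrier of 7.6 kcal/mol at ωB97M-V/def2-TZVP//B3LYP-D3(BJ)/def2-SVP in the gas phase, in electronic energy, above the separated molecules. The blind forecast of 12.0 kcal/mol for the barrier in electronic energy above the separated molecules at ωB97M-V/def2-TZVP//B3LYP-D3(BJ)/def2-SVP in the gas phase was 4.4 kcal/mol too high.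

Now the same structures under other methods. One set of structures, the saddle point and the minima on both sides as optimised at B3LYP-D3(BJ)/def2-SVP, gives a barrier in electronic energy above the separated molecules in the gas phase of 2.4 kcal/mol at B3LYP-D3(BJ)/def2-SVP, 6.2 kcal/mol at B3LYP-D3(BJ)/def2-TZVP, 9.0 kcal/mol at ωB97X-D/def2-TZVP and 7.6 kcal/mol at ωB97M-V/def2-TZVP. Seen as shifts, in electronic energy in the gas phase, the change from B3LYP-D3(BJ)/def2-SVP to B3LYP-D3(BJ)/def2-TZVP//B3LYP-D3(BJ)/def2-SVP raises the barrier, counted from the separated molecules, by 3.8 kcal/mol. Likewise, in electronic energy in the gas phase, the change from B3LYP-D3(BJ)/def2-SVP to ωB97X-D/def2-TZVP//B3LYP-D3(BJ)/def2-SVP raises the barrier, counted from the separated molecules, by 6.6 kcal/mol.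

Solvent comes last, with two continuum models for each of two solvents. Going from the gas phase to a conductor-like polarizable continuum model of acetonitrile at B3LYP-D3(BJ)/def2-SVP, in electronic energy, raises the barrier, counted from the separated molecules, by 2.0 kcal/mol, and going from the gas phase to the SMD (solvation model based on density) continuum model of acetonitrile at B3LYP-D3(BJ)/def2-SVP, in electronic energy, raises the barrier, counted from the separated molecules, by 2.1 kcal/mol. Going from the gas phase to a conductor-like polarizable continuum model of toluene at B3LYP-D3(BJ)/def2-SVP, in electronic energy, raises the barrier, counted from the separated molecules, by 1.1 kcal/mol, and going from the gas phase to the SMD (solvation model based on density) continuum model of toluene at B3LYP-D3(BJ)/def2-SVP, in electronic energy, raises the barrier, counted from the separated molecules, by 1.3 kcal/mol.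

Where does the step lead? The path ends on a reaction energy of -64.0 kcal/mol at B3LYP-D3(BJ)/def2-SVP in the gas phase, in electronic energy, between the minima at the two ends of the path. The same two minima carry a reaction energy of -71.5 kcal/mol at ωB97M-V/def2-TZVP//B3LYP-D3(BJ)/def2-SVP in the gas phase, in electronic energy, between the minima at the two ends of the path. The third figure is a reaction energy of -75.6 kcal/mol at ωB97M-V/def2-TZVP//B3LYP-D3(BJ)/def2-SVP in the gas phase, in electronic energy, between the separate, relaxed molecules of the two sides. The blind forecast of -45.0 kcal/mol for the reaction energy in electronic energy between the separate, relaxed molecules of the two sides at ωB97M-V/def2-TZVP//B3LYP-D3(BJ)/def2-SVP in the gas phase was 30.6 kcal/mol too high.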